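`C[C:3](C)=[S+:1][O-:7].CC/[CH:4]=[CH:5]/C=O>>CC[C@H:4]1[C:3](C)(C)[S:1][O:7][C@@H:5]1C=O`

`C[C:3](C)=[S+:1][O-:7].O=C/[CH:5]=[CH:4]/c1ccco1>>C[C:3]1(C)[S:1][O:7][C@H:5](C=O)[C@H:4]1c1ccco1`

The two reactions shown share their class: either one, taken from left to right as drawn, is a 1,3-dipolar cycloaddition of a sulfine (a thiocarbonyl oxide) to an alkene.

The ethyl member and the 2-furyl member differ in a single group: the substituent on C4 is ethyl in the ethyl member and 2-furyl in the 2-furyl member. On the left-hand side of each reaction stand two molecules. One is the same sulfine in both, with C3 doubly bonded to S1, two methyl groups on C3, and O7 on S1; S1 bears a positive formal charge and O7 a negative one. The other is an alkene with a double bond between C4 and C5 and a formyl group on C5. On the right-hand side stands one molecule, with a five-membered ring of C3, S1, O7, C5 and C4. Two bonds are new on that side: C3-C4 forms and O7-C5 forms, and these close the ring. No bond is gone outright. C3-S1 drops to a single bond, C4-C5 drops to a single bond, and the formal charges on S1 and O7 are gone. The changed group sits directly on C4, an atom whose bonds change: on the left-hand side C4 is an alkene carbon, on the right-hand side a ring carbon.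

The structures of reactants and products were optimised once, in the gas phase, and both media use them; only the medium changes; the reaction energies stay electronic and at B3LYP-D3(BJ)/def2-SVP; reaction energies are ranked with their signs, the more negative being the lower, and not ranked at 1.0 kcal/mol or less apart; one definition serves both members: right-hand side less left-hand side, taken between the separate, relaxed molecules of the two sides. The ethyl member's reaction energy in the gas phase amounts to -32.5 kcal/mol, the 2-furyl member's to -27.1 kcal/mol, so that the ethyl member lies 5.4 kcal/mol lower. In a conductor-like polarizable continuum model of toluene, -29.9 kcal/mol is computed as the reaction energy of the ethyl member, -24.5 kcal/mol as that of the 2-furyl member: a difference of 5.4 kcal/mol, and the ethyl member lies lower. Run the 2-furyl member's reaction forwards and the ethyl member's backwards, on paper: the energy of that exchange is the 2-furyl member's reaction energy less the ethyl member's. The shifts from the gas phase to the conductor-like model of toluene are +2.6 kcal/mol (the ethyl member) and +2.6 kcal/mol (the 2-furyl member): the difference stays at +5.4 kcal/mol, the same to the tenth. The count for this class covers 480 pairs built from 376 reactions: by size, reaction energies shift by 1.8 kcal/mol in the median and differences change by 0.3 kcal/mol; eight in ten differences change by no more than 0.5 kcal/mol; for the 374 pairs that can be ranked in the gas phase, the ranking in the conductor-like model of toluene is the same in 364, reversed in none and too close to call in 10; this pair is part of that count. If the pair is a new one of this class, take the difference as it stands in the gas phase and use that value in the conductor-like model of toluene: eight pairs out of ten stay within 0.5 kcal/mol; of the 374 ranked pairs the ranking survives in 364; single reaction energies are shifted at least twice as much, 1.8 kcal/mol against 0.3 kcal/mol in the median; the accuracy of the continuum model is not what these counts test. In this pair the difference is the same to the tenth at both settings, within the rule's 0.5 kcal/mol; the ethyl member stays the lower member, in the gas phase and in the conductor-like model of toluene.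

How often such an estimate holds was counted on some computed cases of the class; for further cases it may hold less often.

A basis as small as def2-SVP describes oxidised sulfur poorly. The gas-phase reaction energies are better taken from ωB97M-V/def2-TZVP, which on the same geometries gives -26.4 kcal/mol for the ethyl member and -23.7 kcal/mol for the 2-furyl member.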